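We begin at the metal, with the groups that sit next to it, in this step of a ruthenium hydride and an alkynyl pyridine ketone: `C(#Cc1ccc2c(n1)CCC[C:6]2=[O:4])c1ccccc1.[RuH:1]<-1<-2<-3<-4<-5<-6([O]CC[NH:5]6C)<-[c]6([cH]5[cH]4[c]3([cH]1[cH]62)C(C)C)C>>C(#Cc1ccc2c(n1)CCC[C@H:6]2[OH:4])c1ccccc1.[Ru:1]<-1<-2<-3<-4<-56(<-[cH]7[cH]5[c]4(C(C)C)[cH]3[cH]2[c]71C)[N:5](CC[O]6)C`. The ligands on Ru1 at the start include cymene and an amino alkoxide. Besides those, Ru1 carries the hydride H1, and the amine nitrogen N5 carries H5, a methyl group and the chain that ends in the alkoxide oxygen. Arrows in the drawing mark atoms through which ligands lend electrons to the metal, and neighbouring carbons with arrows are held side-on as one unit. On the other partner, C6 bears O4 and belongs to a carbocycle fused to a pyridine, and that pyridine holds the phenyl alkyne. At the start and at the end the two drawn molecules form one complex. We keep our eyes on H1 and H5 from here on. As drawn, the step is a transfer of two hydrogens, one from ruthenium and one from nitrogen, to a carbonyl group. In the drawing C6-H1 and O4-H5 form while Ru1-H1 and N5-H5 break. The source of the geometries and energies is a neural network potential, OrbMol v2. In the arrangement computed, the aromatic ring on C6 faces the ring ligand of Ru1.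

The forecaster was given the drawing, the kind of step, the method and a note on the starting form, and no number. The forecaster judged the hydride H1 strongly hydridic, fed by the electron-rich cymene ring and the alkoxide donor, and took the amine proton H5 as acidified by its seat on the metal. It reasoned that the pair closed a ring around the carbonyl, with H5 already hydrogen-bonded to O4, and that no large cost for bringing the partners together entered the barrier. It saw C6 as a good acceptor, its carbonyl conjugated with an electron-poor pyridine ring extended by the alkynyl group, and it expected the contact between the aromatic ring and the cymene to persist at the saddle point and trim a barrier that it judged low. It expected a concerted but asynchronous transfer through a fairly early saddle point, with the hydride moving first, the proton lagging, Ru1-H1 stretched only modestly and C6-H1 still long. For the energy change it weighed the new carbon-hydrogen bond and the alcohol against a metal left electron-deficient, and it counted on donation from the amido nitrogen N5 and the alkoxide, and on a hydrogen bond from the new alcohol, to compensate. It set a small cost for the lost conjugation of the aryl ketone and concluded that the step ran slightly uphill.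

We write up the top of the path first, and we ask where the hydride stands there. At the top C6-H1 is 1.20 Å, and at the top Ru1-H1 measures 1.97 Å. The guess of 1.60 Å for C6-H1 in the transition state proved 0.40 Å too long. For Ru1-H1 at the saddle the forecast came to 1.72 Å, 0.25 Å too short. The angle Ru1-H1-C6 measures 151° at the top. Where is the proton H5 on its way from N5 to O4? At the top N5-H5 reads 1.16 Å. O4-H5 is 1.34 Å at the top. The angle N5-H5-O4 is 171° at the top. Then we step back from the hydrogens to the heavy atoms around them: at the top Ru1-N5 reads 2.11 Å, and O4-C6 is 1.33 Å at the top. The hydride still bridges metal and carbon at the transition state, nearer to carbon, while the proton is on the move. No bond lengths are given for the start and the end, as too few were checked. The path runs through to the alcohol, and it is less sure that no ion pair, with the hydride alone moved, lies on the way behind a saddle point of its own.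

Now we turn from lengths to energies. OrbMol v2 was fitted to ωB97M-V/def2-TZVPD; a small network trained at this level on similar steps corrected the electronic energies. Zero-point energy is not part of the electronic energies, while a hydrogen moves in this step. Values are gas-phase electronic energy, measured from the first minimum. We put a 15.3 kcal/mol barrier on the board. The barrier starts from one arrangement and conformer of the partners, and a lower one may exist. On the barrier the forecaster named 7.0 kcal/mol, which is 8.3 kcal/mol too low. Where does the path finish? The step ends 6.0 kcal/mol above its start, which leaves 9.3 kcal/mol for the reverse step. The guess for end minus start, 2.0 kcal/mol, was 4.0 kcal/mol too low.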